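In `[CH3:7][OH:8].C/[N:4]=[CH:3]/C1CC1>>[CH2:7]=[O:8].C[NH:4][CH2:3]C1CC1`, the imine carbon C3 carries a cyclopropyl group and one hydrogen, and the imine nitrogen N4 carries a methyl group. The other molecule is methanol: its carbinol carbon C7 bears three hydrogens and no carbon substituent, and its oxygen O8 bears one hydrogen. Two hydrogens pass from methanol to the imine, one from carbon to carbon and one from oxygen to nitrogen. At the carbinol carbon the H7-C7 bond breaks, and H7 moves to the imine carbon, where the H7-C3 bond forms. At the hydroxyl group the O8-H8 bond breaks, and H8 moves to the imine nitrogen, where the H8-N4 bond forms. C7-O8 rises to a double bond, and formaldehyde leaves with two hydrogens on C7. C3-N4 drops to a single bond in the secondary amine, where C3 now bears two hydrogens and N4 bears the former H8. For this reaction's class there is a card (the numbers of one class's reactions, counted together), made from 54 reactions that we computed ourselves; as drawn, each is an uncatalysed transfer of two hydrogens from an alcohol to an imine; they all pair an alkanol, a primary alcohol, or a secondary alcohol with a methyl group on the carbinol carbon, with an imine of formaldehyde, an N-methyl aldimine of another aldehyde or an imine of acetone; they have 7 to 11 non-hydrogen atoms in all. Electronic energies throughout, at ωB97M-V/def2-TZVP//B3LYP-D3(BJ)/def2-SVP in the gas phase; barriers are measured from the separated molecules. From 28.1 kcal/mol to 31.3 kcal/mol run the middle eight tenths of the card's barriers; the median of all is 29.4 kcal/mol. The card's test on itself: each member is left out in turn and given the median of the others; the mean absolute error is 1.0 kcal/mol, and 85% of the estimates lie within two kcal/mol. The card's estimate for this reaction, made without it, comes to 29.4 kcal/mol. This reaction's calculated barrier is 31.2 kcal/mol. Against the card's middle eight tenths this barrier lies at the span's upper edge, within 0.1 kcal/mol of that end. The estimate came out 1.8 kcal/mol too low, a miss larger than the card's mean error of 1.0 kcal/mol. At the saddle point, the card has H7-C3 between 1.51 Å and 1.54 Å in eight of ten reactions and estimates 1.53 Å; calculated: 1.52 Å; the card has H8-N4 between 1.10 Å and 1.16 Å in eight of ten reactions and estimates 1.14 Å; calculated: 1.11 Å; the card has H7-C7 between 1.26 Å and 1.29 Å in eight of ten reactions and estimates 1.28 Å; calculated: 1.28 Å; the card has O8-H8 between 1.32 Å and 1.47 Å in eight of ten reactions and estimates 1.37 Å; calculated: 1.43 Å.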